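`C[C:7]1=[C:1](c2ccco2)[CH2:4][CH:3]=[CH:11][CH2:10]1>>C[c:7]1[c:1](-c2ccco2)[cH:4][cH:3][cH:11][cH:10]1.[H][H]`

`CC(C)(C)[C:1]1=[C:7](C)[CH2:10][CH:11]=[CH:3][CH2:4]1>>CC(C)(C)[c:1]1[c:7](C)[cH:10][cH:11][cH:3][cH:4]1.[H][H]`

The two reactions drawn here belong to one class: read from left to right, each is a loss of dihydrogen from a cyclohexa-1,4-diene to an arene.

The 2-furyl member and the tert-butyl member share one ring: six carbons with the double bonds C1-C7 and C11-C3, and the methylene carbons C10 and C4 between them. A methyl group stands on C7 in both. Both reactions make and break the same bonds: H4-C4 and C10-H10 break, and H4-H10 forms. One hydrogen thus leaves each methylene carbon. Within the ring, C1-C7 and C11-C3 lose double-bond character, and C4-C1, C4-C3, C7-C10 and C10-C11 gain double-bond character. The one group that is changed stands on C1. In the 2-furyl member it is a 2-furyl group, a five-membered ring with one oxygen atom, joined through the carbon next to that oxygen; in the tert-butyl member it is a tert-butyl group, a central carbon with three methyl groups. C1 bears no hydrogen and takes part in no bond drawn as forming or breaking; it is bonded directly to C7 and to C4, the atom that loses H4. The products are dihydrogen, `[H][H]`, and an arene with the methyl group and the changed group on neighbouring ring carbons: `Cc1ccccc1-c1ccco1` from the 2-furyl member and `Cc1ccccc1C(C)(C)C` from the tert-butyl member.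

A gap is called only where it is larger than 1.0 kcal/mol; a barrier means, for both members, the height above the reactant at its lowest located minimum; the kind of energy and the medium stay the same throughout: electronic energy, in the gas phase; one set of geometries, from B3LYP-D3(BJ)/def2-SVP, serves both levels.

The barriers at B3LYP-D3(BJ)/def2-SVP are 45.9 kcal/mol for the 2-furyl member and 43.3 kcal/mol for the tert-butyl member; the gap is 2.6 kcal/mol, and the lower barrier is the tert-butyl member's.

At B3LYP-D3(BJ)/def2-TZVP one finds a barrier of 46.1 kcal/mol for the 2-furyl member and of 43.5 kcal/mol for the tert-butyl member; the gap is 2.6 kcal/mol, and the lower barrier is the tert-butyl member's.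

With the change of level the 2-furyl member's barrier moves by +0.2 kcal/mol and the tert-butyl member's by +0.2 kcal/mol; the gap, the tert-butyl member's barrier less the 2-furyl member's, stays at -2.6 kcal/mol: unchanged to the tenth.

Among 107 counted pairs that 71 reactions of the class form, by size, the median move is 0.4 kcal/mol for a barrier and 0.1 kcal/mol for a gap, and eight gaps of ten move by 0.4 kcal/mol or less; of the 45 pairs whose gap is called at B3LYP-D3(BJ)/def2-SVP, the order at B3LYP-D3(BJ)/def2-TZVP is the same in 41, the reverse in none and too close to call in 4; the count takes in this pair too.

When a further pair of the class is taken up, carry the gap over from B3LYP-D3(BJ)/def2-SVP to B3LYP-D3(BJ)/def2-TZVP unchanged and allow 0.4 kcal/mol, which covers eight cases of ten; a single barrier is another matter: its median move, 0.4 kcal/mol, is at least twice the gap's, 0.1 kcal/mol; these numbers are on the change of level alone, not on how true either level is.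

The gap of this pair moves by 0.0 kcal/mol, which lies within the 0.4 kcal/mol that covers eight cases of ten; the order of the two holds, with the tert-butyl member the lower at B3LYP-D3(BJ)/def2-SVP as at B3LYP-D3(BJ)/def2-TZVP.

How often such an estimate holds was counted on some computed cases of the class; for further cases it may hold less often.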